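Look at `COc1cccc([C:8]#[CH:9])c1.C1CO[BH:1]O1>>COc1cccc([C:8](=[CH2:9])[B:1]2OCCO2)c1` and name the bonds to be made and broken: C8-B1 and C9-H1 form, and B1-H1 breaks. As drawn, from left to right, this step is a hydroboration of an alkyne by a free monomeric borane, boron and hydrogen adding to one side over four centres. What is the alkyne? It is `[CH:9]#[C:8]c1cccc(OC)c1`, a benzene ring that carries a methoxy group and, meta to that group, the triple bond between C8 and C9. C8 is the inner alkyne carbon, bonded to the benzene ring, and C9 is the terminal carbon, which bears one hydrogen of its own. And the borane? You have `[BH:1]1OCCO1`, a five-membered ring made of B1, two oxygens and two methylene carbons. Both oxygens are bonded to B1, and the two methylene carbons link the oxygens to each other. B1 has three bonds: one to each ring oxygen and one to H1, and H1 has B1 as its one partner. What about charges? Every species here is neutral as drawn, with no formal charge on any atom. Which end of the alkyne takes the boron? As drawn, C8 takes B1, and the terminal C9 takes H1. What is new in the product, `[CH2:9]=[C:8]([B:1]1OCCO1)c1cccc(OC)c1`? C8-C9 is now a double bond, C8 bears the benzene ring and the boron ring, and C9 is a methylene end that carries the former H1 beside its own hydrogen. On geometries from B3LYP-D3(BJ)/def2-SVP throughout: electronic energies in the gas phase, with barriers from the separated molecules. 37.0 kcal/mol at B3LYP/def2-SVP, 29.7 kcal/mol at B3LYP-D3(BJ)/def2-SVP: this step's barrier moves by -7.3 kcal/mol between the two. Computed alike, 126 steps of its class show a median move of -6.3 kcal/mol; between -8.4 kcal/mol and -5.3 kcal/mol fall eight of ten moves: this step lies inside that span. Take the barrier at B3LYP/def2-SVP of a next step computed alike and add the median of its class; the barrier at B3LYP-D3(BJ)/def2-SVP should lie within 2.1 kcal/mol of that: of the steps counted, eight of ten or more bear that out. With nothing added this step's barriers at B3LYP/def2-SVP and at B3LYP-D3(BJ)/def2-SVP lie 7.3 kcal/mol apart; counting the median in, the sum is 30.7 kcal/mol, the distance 1.0 kcal/mol: within the allowance. The 126 steps counted include this step.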